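In `[CH:8]#[CH:7].C[BH:1]C>>C[B:1](C)[CH:8]=[CH2:7]`, which bonds have to be made and broken, and how high is the barrier?

As drawn, from left to right, this step is a hydroboration of an alkyne by a free monomeric borane, boron and hydrogen adding to one side over four centres. Two bonds have to form, C8-B1 and C7-H1, and one has to break, B1-H1. The alkyne is ethyne, `[CH:8]#[CH:7]`: C8 and C7 are joined by a triple bond, and each of these carbons carries one hydrogen. The borane is dimethylborane, `C[BH:1]C`: B1 carries two methyl groups and the hydrogen H1. In the product, `[CH2:7]=[CH:8][B:1](C)C`, the link C8-C7 is a double bond. C8 now bears B1 and one hydrogen, C7 bears two hydrogens, one of them the former H1, and B1 bears C8 and the two methyl groups.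

Measured from the separated molecules, the two barriers share one level, B3LYP-D3(BJ)/def2-SVP in the gas phase, which also gave geometries and harmonic frequencies; in this class two molecules meet at the saddle point. Vibrations keep half a quantum each even at absolute zero: the zero-point energy; its change on the way to the saddle point goes into the barrier. The electronic barrier of this step, 2.4 kcal/mol, becomes 4.6 kcal/mol with zero-point energy: the correction amounts to +2.2 kcal/mol. +1.8 kcal/mol is the median correction over 76 of the class's steps, and +0.1 kcal/mol to +2.2 kcal/mol holds four in five of them; the step told here lies at the upper end of that range. To estimate a further step of this class, add 1.8 kcal/mol to its electronic barrier and expect to be within 1.7 kcal/mol, as for at least four in five counted steps. The rule's answer for this step is 4.2 kcal/mol, the calculated barrier 4.6 kcal/mol; they part by 0.4 kcal/mol: inside the margin.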